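Start with the ring of atoms in which the bonds change: at the saddle point of `C=C(N)[C:5](=[O:6])[CH:9](C)[O:4]C>>C=C(N)[C:5]1([O:4]C)[O:6][CH:9]1C` the reacting atoms form a ring of four atoms, C5, O6, C9 and O4. A class here gathers steps in which the same bonds change; in this step two carbon-oxygen bonds form, a carbon-oxygen bond breaks and a carbon-oxygen double bond becomes a single bond; its fellow members are steps that start from one molecule, from two public data sets, recomputed here. The sorting looks at the changing bonds and at which of them share an atom, at nothing beyond in the molecule; the members hold up to 10 non-hydrogen atoms. The reactant is a ketone, and C5 is its carbonyl carbon, double-bonded to O6. On one side C5 carries a vinyl carbon, which bears an amino group and a terminal methylene. On the other side C5 is bonded to C9, a carbon with one hydrogen, a methyl group and the methoxy oxygen O4. O4 has its own methyl group as its other neighbour. Worth noting for later: in the reactant C5 has no bond to O4 and C9 has none to O6, and the two oxygens are attached to neighbouring carbons. In this step the C9-O4 bond breaks and the C5-O4 bond forms, which puts the methoxy group on the carbonyl carbon. C5-O6 drops to a single bond. C9-O6 forms. New in the product is a three-membered ring of C5, O6 and C9, an epoxide, where C5 bears the methoxy group and the aminovinyl group, and C9 bears the methyl group and its hydrogen. In this class one molecule passes through the saddle point; level, geometries and harmonic frequencies: B3LYP-D3(BJ)/def2-SVP, gas phase; both barriers count from the minimum at the reactant end of the path. Vibrations keep half a quantum each even at absolute zero: the zero-point energy; its change on the way to the saddle point goes into the barrier. For this step the calculation gives 71.4 kcal/mol in electronic energy and 68.4 kcal/mol with zero-point energy: its correction is -3.0 kcal/mol. Counted over 65 of the class's steps, the correction has a median of -1.8 kcal/mol; the middle four fifths reach from -3.2 kcal/mol to -1.1 kcal/mol; the step told here lies inside that range. On a further step of the class take 1.8 kcal/mol off the electronic barrier and keep a margin of 1.4 kcal/mol: that held in at least four of five counted steps. Here: 71.4 kcal/mol less 1.8 kcal/mol leaves 69.6 kcal/mol, against 68.4 kcal/mol computed: 1.2 kcal/mol apart, inside the margin.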